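`CC[C:3](=[O:4])/[C:2](c1ccoc1)=[C:1](/C)[O:5][C:9](C)=O>>CC/[C:3]([O:4][C:9](C)=O)=[C:2](\c1ccoc1)[C:1](C)=[O:5]`

`CC[C:3](=[O:4])/[C:2](C(F)(F)F)=[C:1](/C)[O:5][C:9](C)=O>>CC/[C:3]([O:4][C:9](C)=O)=[C:2](\C(F)(F)F)[C:1](C)=[O:5]`

Read from left to right, both reactions drawn here are of one class: each is a 1,5-shift of an acyl group between the two oxygens of an enol ester of a 1,3-dicarbonyl compound.

The one change between the two structures is the group on C2: a 3-furyl ring in the 3-furyl member, a trifluoromethyl group in the trifluoromethyl member. Every other atom is drawn the same in both. Each starting molecule is built on a chain of three carbons, C3, C2 and C1. C3 is a ketone carbon carrying an ethyl group, with O4 as its carbonyl oxygen. C2 is double-bonded to C1, and C1 carries a methyl group and the oxygen O5. O5 bears an acetyl group through its carbonyl carbon, C9, which makes this end of the chain an enol ester.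

In both reactions, O4-C9 forms and O5-C9 breaks. The drawings also rearrange the bonds of the chain: O4-C3 drops to a single bond, C3-C2 rises to a double bond, C2-C1 drops to a single bond and C1-O5 rises to a double bond.

The changed group stays on C2 from start to finish. C2 is the middle carbon of the chain, next to C1 and C3, the two carbons that hold O5 and O4. It keeps the same three neighbours and has no bond to O4, O5 or C9.

Each product is again an enol ester, now on the ethyl side: C3 carries the ethyl group and the acetylated O4 and is double-bonded to C2. C1 has become a methyl ketone carbon, with O5 as its carbonyl oxygen.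

The kind of energy and the medium stay the same throughout: electronic energy, in the gas phase; the geometries come from B3LYP-D3(BJ)/def2-SVP for both levels; at 1.0 kcal/mol or less a gap counts as too close to call; either member's barrier starts from the reactant at its lowest located minimum.

The 3-furyl member comes to a barrier of 12.2 kcal/mol at B3LYP-D3(BJ)/def2-SVP, the trifluoromethyl member to one of 10.1 kcal/mol; the trifluoromethyl member's is the lower by 2.1 kcal/mol.

At B3LYP-D3(BJ)/def2-TZVP, the 3-furyl member has a barrier of 11.9 kcal/mol and the trifluoromethyl member one of 10.0 kcal/mol; the trifluoromethyl member's is the lower by 1.9 kcal/mol.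

The barriers move by -0.3 kcal/mol for the 3-furyl member and by -0.1 kcal/mol for the trifluoromethyl member between B3LYP-D3(BJ)/def2-SVP and B3LYP-D3(BJ)/def2-TZVP; taken as the trifluoromethyl member's barrier less the 3-furyl member's, the gap is -2.1 kcal/mol at B3LYP-D3(BJ)/def2-SVP and -1.9 kcal/mol at B3LYP-D3(BJ)/def2-TZVP, a move of 0.2 kcal/mol.

Among 311 counted pairs that 235 reactions of the class form, 0.3 kcal/mol is the median size of a barrier's move and 0.3 kcal/mol that of a gap's; eight of ten gaps move by 0.7 kcal/mol or less; of the 175 pairs whose gap is called at B3LYP-D3(BJ)/def2-SVP, the order at B3LYP-D3(BJ)/def2-TZVP is the same in 144, the reverse in none and too close to call in 31; this pair is one of those counted.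

Turning to a further pair of the class, the estimate of the gap at B3LYP-D3(BJ)/def2-TZVP is the gap at B3LYP-D3(BJ)/def2-SVP, to within 0.7 kcal/mol in eight cases of ten; a barrier's own median move, 0.3 kcal/mol, does not exceed a gap's 0.3 kcal/mol; none of these numbers says how accurate either level is.

This pair's own move of the gap, 0.2 kcal/mol, lies within the 0.7 kcal/mol that covers eight cases of ten; and the order stands: the lower barrier is the trifluoromethyl member's at B3LYP-D3(BJ)/def2-SVP and at B3LYP-D3(BJ)/def2-TZVP.

How often such an estimate holds was counted on some computed cases of the class; for further cases it may hold less often.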